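`CCOC(=O)[C:6]1=[CH:8][CH2:3][C:2]1=O`

Which bonds have to be made and broken among C2, C3, C6 and C8 in `CCOC(=O)[C:6]1=[CH:8][CH2:3][C:2]1=O>>CCOC(=O)[C:6]([CH:8]=[CH2:3])=[C:2]=O`, and what barrier does the step carry? The step drawn here, read from left to right, is an electrocyclic ring opening of a cyclobutenone to a vinylketene. The one bond that has to break is C2-C3, and no bond forms between atoms that were apart: C2-C6 rises to a double bond, C8-C3 rises to a double bond, and C6-C8 drops to a single bond. The reactant is a four-membered carbon ring whose atoms run C2, C3, C8, C6 and back to C2. C2 is the ketone carbon of the ring and carries a doubly bonded oxygen; it is attached on one side to C3 and on the other to C6. C3 is a methylene group with two hydrogens, lying between C2 and C8. C8 carries one hydrogen and is joined to C6 by the double bond of the ring. C6 carries no hydrogen: its substituent is the ethyl ester group, attached through the ester carbonyl carbon. The ester group holds none of the bonds that change. In the product the ring is gone. C2 keeps its oxygen and now has double bonds on both sides, which makes it the central carbon of a ketene. C3 has become a methylene end, doubly bonded to C8. C6 now bears the ketene double bond, the ester group and the new vinyl group made up of C8 and C3. Both barriers are electronic energies in the gas phase, counted from the reactant at its lowest located minimum, on geometries from B3LYP-D3(BJ)/def2-SVP. Between B3LYP/def2-SVP and B3LYP-D3(BJ)/def2-SVP this step's barrier moves by -0.4 kcal/mol: from 23.1 kcal/mol to 22.7 kcal/mol. Eight of ten of the 578 steps of its class computed alike show a move between -1.3 kcal/mol and +0.1 kcal/mol, with a median of -0.5 kcal/mol: this step lies inside that span. A small median move, -0.5 kcal/mol: on a next step of this class computed alike allow for 0.8 kcal/mol around the barrier at B3LYP/def2-SVP with the median added: so near the sum came to the barrier at B3LYP-D3(BJ)/def2-SVP in eight of ten or more of these steps. This step's own sum, 22.6 kcal/mol, misses its barrier at B3LYP-D3(BJ)/def2-SVP by 0.1 kcal/mol: within the allowance.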